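`C[CH:8]=O.C[C:6](C)=[C:9](N)O`

Which bonds have to be made and broken among C6, C8, C9 and H8 in `C[CH:8]=O.C[C:6](C)=[C:9](N)O>>C[C:8](=O)[C@:9](N)(O)[CH:6](C)C`?

The class of this step gathers steps that start from two molecules, drawn from a public data set and recomputed at one level, in each of which, as here, a carbon-carbon bond forms, a carbon-hydrogen bond forms, a carbon-hydrogen bond breaks and a carbon-carbon double bond becomes a single bond. In the steps of one class the same bonds change and the same ones share an atom; the members have at most 10 non-hydrogen atoms.

What are the two molecules? The first, `C[CH:8]=O`, is acetaldehyde: its carbonyl carbon C8 bears a methyl group, the carbonyl oxygen and H8. The second, `C[C:6](C)=[C:9](N)O`, is an alkene with C6 and C9 as its two doubly bonded carbons. C6 bears two methyl groups and no hydrogen as drawn, and C9 bears an amino group and a hydroxyl group.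

What changes between them? Two bonds form and one breaks. C9-C8 forms and joins the two molecules at the carbonyl carbon of acetaldehyde and the alkene carbon with the amino and hydroxyl groups. C8-H8 breaks and C6-H8 forms, with H8 bonded to C8 in acetaldehyde and to C6 in the product. C9-C6, the double bond of the alkene, drops to a single bond.

How many atoms take part at the saddle point? There the reacting atoms C6, C9, C8 and H8 form a ring of four atoms.

What is new in the product? The product `C[C:8](=O)[C@:9](N)(O)[CH:6](C)C` is a ketone, and C9 is now a stereocentre that bears an amino group, a hydroxyl group, an acetyl group built on C8 and an isopropyl group built on C6.

The two barriers are taken from the separated molecules; one level serves throughout, B3LYP-D3(BJ)/def2-SVP, for geometries and harmonic frequencies too; free energies are for ideal gases at 1 atm each, 298.15 K; in this class two molecules meet at the saddle point. The Gibbs free energy of activation is the electronic barrier plus the changes in zero-point energy and thermal enthalpy, plus the entropy term, which is minus the temperature times the change in entropy. In electronic energy the barrier is 35.4 kcal/mol, in free energy 50.6 kcal/mol: this step's correction comes to +15.2 kcal/mol. At the saddle point the two partners travel and tumble as one body; the free motion that is lost shows in the entropy term, +15.7 kcal/mol by itself. Among 72 steps of this class the correction runs from +10.0 kcal/mol to +14.5 kcal/mol in four cases of five, with +12.5 kcal/mol as its median; the step told here lies over that range. To estimate a further step of this class, add 12.5 kcal/mol to its electronic barrier and expect to be within 2.5 kcal/mol, as for at least four in five counted steps. Here: 47.9 kcal/mol by the sum, 50.6 kcal/mol by the calculation: 2.7 kcal/mol apart, outside the margin.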